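`C1COC([C:8]#[N+:5][S-:2])O1.c1coc([CH:3]=[O:6])n1`

Two bonds have to be made, C8-O6 and S2-C3, and the whole change as drawn is `C1COC([C:8]#[N+:5][S-:2])O1.c1coc([CH:3]=[O:6])n1>>c1coc([C@H:3]2[S:2][N:5]=[C:8](C3OCCO3)[O:6]2)n1`. As a synthetic chemist I start with what the drawing tells me. On the left, `[S-:2][N+:5]#[C:8]C1OCCO1` has a chain of three atoms, S2, N5 and C8, with the negative formal charge on S2 and the positive one on N5. C8 carries a ring of five atoms with two oxygens in it. The other partner, `[O:6]=[CH:3]c1ncco1`, is an aldehyde: C3 holds a hydrogen, has a double bond to O6 and is attached to a five-membered ring with one nitrogen and one oxygen in it.

S2 and C8 are the two ends of the chain, and C3 and O6 are the two atoms of the carbonyl group, so a ring closes. The sulfur end goes to the carbonyl carbon and the carbon end goes to the carbonyl oxygen. In the drawing O6-C3 drops to a single bond, and C8-N5 goes from triple to double. N5 stays between S2 and C8. The product has a new ring of five atoms: one sulfur, one nitrogen, one oxygen and two carbons. C3 ends up with four different neighbours: S2, O6, a hydrogen and the ring it started on.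

As drawn, from left to right, this step is a 1,3-dipolar cycloaddition of a nitrile sulfide to a carbonyl group.

S2, N5, C8, C3 and O6 are the atoms to keep in view. For all that comes next, here the level is B3LYP-D3(BJ)/def2-SVP in the gas phase, energies are told in electronic energy and a barrier is measured from the complex of the two partners, save where something else is named. Bond orders are Wiberg bond orders in the IAO basis and charges are IAO charges.

The two gaps to watch are C8-O6 and S2-C3: at 2% of the stretch of the path in which the bonds change, the electronic energy at B3LYP-D3(BJ)/def2-SVP in the gas phase is 2.8 kcal/mol above the complex of the two partners, with C8-O6 at 2.51 Å (bond order 0.04), S2-C3 at 2.89 Å (0.11).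

Where does the transition state lie? The transition state is reached at 46% of the stretch of the path in which the bonds change.

How high does a chemist have to climb to get there? The calculation gives a 9.1 kcal/mol barrier in electronic energy above the complex of the two partners at B3LYP-D3(BJ)/def2-SVP in the gas phase. Beside it stands a 10.0 kcal/mol barrier in electronic energy above the complex of the two partners at ωB97M-V/def2-TZVP//B3LYP-D3(BJ)/def2-SVP in the gas phase.

Is that transition state early or late? Early or late is judged here by the bond orders: on average the two forming bonds have come 34% of their way at the transition state (early under 40%, late over 60%), which makes it early; the place on the way, in per cent of the stretch, is a second measure.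

The path runs in one stage.

Past the barrier, C8, O6, S2 and C3 are again the atoms to read: at 99% of the stretch of the path in which the bonds change, the electronic energy at B3LYP-D3(BJ)/def2-SVP in the gas phase is 17.0 kcal/mol below the complex of the two partners, with C8-O6 at 1.39 Å (bond order 0.99), S2-C3 at 2.05 Å (0.83).

The point at 99% of that stretch is not the path's end: its energy stands 4.2 kcal/mol above the minimum at the product end of the path. For the whole step the calculation finds a -21.2 kcal/mol reaction energy in electronic energy between the minima at the two ends of the path at B3LYP-D3(BJ)/def2-SVP in the gas phase. For steps of this kind the more reliable ωB97M-V/def2-TZVP puts the reaction energy about 13 kcal/mol lower than B3LYP-D3(BJ)/def2-SVP does, which would make it about -34 kcal/mol for this step.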